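`c1cc([C:3](c2ccncc2)=[O+:5][O-:9])ccn1.C[OH:2]`

Two pyridine rings, each joined through the ring carbon across from its nitrogen, sit on C3 in `c1cc([C:3](c2ccncc2)=[O+:5][O-:9])ccn1.C[OH:2]>>C[O:2][C:3](c1ccncc1)(c1ccncc1)[O:5][OH:9]`. As drawn, from left to right, this step is an addition of the O-H bond of a single water or alcohol molecule across a carbonyl oxide, computed in the gas phase. On the left stand two separate molecules. One is the carbonyl oxide: C3 carries a double bond to O5, and O5 carries O9 as the outer atom of the chain. O5 has a formal plus charge and O9 a formal minus charge, and the molecule as a whole is neutral. The other molecule is methanol, with a methyl group and H2 on O2. On the right stands one molecule, which holds every atom of the two on the left, with nothing split off and no formal charge on any atom. Its centre is C3, with four single bonds: one to each pyridine ring, one to O5 and one to O2. Two bonds are new on this side. C3-O2 forms, and this places a methoxy group on C3. O9-H2 forms, and this makes O9 the end of a hydroperoxide group, tied to C3 through O5. One bond is gone: O2-H2 breaks, and the former H2 now sits on O9 in place of O2. C3-O5 drops to a single bond. O2 takes C3 as its partner where H2 stood. A reaction energy here is the product side's energy less the reactant side's, taken between the separate, relaxed molecules of the two sides; the geometries, the harmonic frequencies and the energies all come from one level, B3LYP-D3(BJ)/def2-SVP in the gas phase; in this class two molecules become one. This step's reaction energy is -43.9 kcal/mol in electronic energy and -41.3 kcal/mol with zero-point energy: a correction of +2.6 kcal/mol. Every vibration keeps some energy even at absolute zero, its zero-point energy; where two molecules join, part of their translation and rotation turns into new vibrations, which add to the product side's zero-point energy. Over 22,029 computed steps of every class in which two molecules become one (up to 28 non-hydrogen atoms), +4.5 kcal/mol is the median correction, and from +3.4 kcal/mol to +5.6 kcal/mol lie four in five; so a step of no known class is estimated by its electronic reaction energy plus 4.5 kcal/mol, with 1.1 kcal/mol as the margin. That margin comes from the classes counted, most of them cycloadditions, and holds less often outside them. For the 95 steps counted in this class alone the correction has a median of +3.7 kcal/mol and spans +2.9 kcal/mol to +4.9 kcal/mol in four cases of five; this step's own correction lies under that range. For a further step of the class: add 3.7 kcal/mol to its electronic reaction energy to obtain the one with zero-point energy; margin 1.2 kcal/mol, as far as that range reaches from the median; such a margin covers the correction alone and says nothing of how accurate either reaction energy is. Here the rule by the count of molecules yields -39.4 kcal/mol and the calculation -41.3 kcal/mol: a gap of 1.9 kcal/mol, outside that rule's margin of 1.1 kcal/mol. With the class's median instead, -43.9 kcal/mol plus 3.7 kcal/mol makes -40.2 kcal/mol, 1.1 kcal/mol away from the computed -41.3 kcal/mol, inside the class's margin of 1.2 kcal/mol; of the two the class's rule lands nearer; a step beyond the end of the class's range that lies nearer the median can still lie inside the class's margin, which is that range's longer side.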